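What happens, bond by bond, when this species closes its ring, and how high is the climb: `C[N+:7](=[CH2:6])[C-:8](C(F)(F)F)[C:3](C1CCCC1)=[O:5]>>C[N:7]1[CH2:6][O:5][C:3](C2CCCC2)=[C:8]1C(F)(F)F`?

Let us start with what sits around the reacting atoms. N7 carries the positive formal charge, a methyl group and a double bond to C6, a methylene end with two hydrogens. C8 carries the negative formal charge and bears the trifluoromethyl group and the acyl carbon C3. C3 holds the cyclopentyl ring and a double bond to O5, so the oxygen is two bonds away from C8 and the chain runs from C6 through N7, C8 and C3 to O5.

The step drawn here, read from left to right, is a ring closure of an acyl azomethine ylide to a 4-oxazoline.

Now read the changes off the drawing. C6-O5 forms, and it is the one new bond. The product ring has five members. Around that ring the drawn bonds shift as well: N7-C6 drops to a single bond, C3-O5 drops to a single bond, and C8-C3 rises to a double bond.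

For what comes next, the bond orders are of Wiberg's kind, in the IAO basis and the charges are IAO charges, at B3LYP-D3(BJ)/def2-SVP. How far has C6-O5 come at the saddle point? Have the other three bonds moved along with it? And what happens to the charges on the two atoms that meet?

The optimised saddle point has C6-O5 at 2.05 Å at the transition state, against C6-O5 at 1.45 Å at the product end of the path. The calculation assigns C6-O5 with a bond order of 0.36 at the transition state, and C6-O5 has covered 32% of the way to its product bond order. Around the ring, the same structure has C8-C3 with a bond order of 1.39, N7-C6 with a bond order of 1.45 and C3-O5 with a bond order of 1.43. As for its place on the path, the transition state is early, and along the path the bonds change in one stage.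

Next, the two atoms that meet. On the methylene side the path has C6 with a charge of -0.17 e at the reactant end of the path and C6 with a charge of -0.03 e at the transition state. On the oxygen side it has O5 with a charge of -0.50 e at the reactant end of the path and O5 with a charge of -0.46 e at the transition state.

How high is the climb, then? For the energies, the level is ωB97M-V/def2-TZVP//B3LYP-D3(BJ)/def2-SVP in the gas phase, the energies are given in electronic energy and a barrier is counted from the reactant at its lowest located minimum, unless something else is named. The ring closure costs a barrier of 1.7 kcal/mol in electronic energy above the reactant at its lowest located minimum at ωB97M-V/def2-TZVP//B3LYP-D3(BJ)/def2-SVP in the gas phase.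

And where does the step end? It ends at the ring, with a reaction energy of -17.7 kcal/mol in electronic energy between the reactant and the product, each at its lowest located minimum at ωB97M-V/def2-TZVP//B3LYP-D3(BJ)/def2-SVP in the gas phase.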